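Study notes on one radical addition. The forecaster had the structures, the bonds that change, the level, the medium and the question asked. It had no number from the calculation, neither an energy nor a length.

The step as drawn: `[cH:9]1[cH:1]c(cc[c:7]1OC)-c1oc2ccccc2c1-c1ccnc(c1)F.[CH3:8]>>C1=C(c2oc3c(cccc3)c2-c2cc(F)ncc2)[CH:1][C@@H:9]([CH3:8])[C:7](OC)=C1`

What happens here is an attack of a small carbon radical at a carbon of a six-membered aromatic ring.

Reading the drawing: C7 carries the methoxy group, and C9 is bonded to both C7 and C1 in the six-membered ring. C9-C8 is the one bond that forms, and C8 is the carbon of the methyl radical. In the product C9 carries the methyl group, and C9-C1 and C7-C9 each drop to a single bond.

The forecaster reasoned that breaking up the aromatic ring would be the price of the step. It thought the new carbon-carbon bond and delocalization of the odd electron would repay that price in part. The forecaster expected spin on C1, on C7 and on the ring carbon para to C9. It reasoned that the methoxy group would lower the barrier slightly compared with plain benzene. The forecaster judged that the benzofuranyl substituent would give little direct help from a nodal position. The forecaster judged the methyl radical to be nearly neutral in polarity and not very reactive towards arenes. It reasoned that going to free energy at one atmosphere would add to the electronic barrier. The forecaster assumed that cost would come from lost translational and rotational entropy and from the new zero-point energy. The forming bond was expected to stay long at the transition state.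

Now the energies. Gas-phase free energy (298 K, 1 atm, low modes treated after Grimme) is meant, measured from the isolated molecules. Energies and coordinates were produced by OrbMol v2, which is a neural network potential.

Addition at C9 has a barrier that comes to 19.0 kcal/mol. The blind forecast of 18.0 kcal/mol for the barrier lies 1.0 kcal/mol under the calculated value. The step also carries a -4.9 kcal/mol reaction energy between the separated, relaxed molecules of both sides. The path started from a single starting conformer.

Now the geometry. Around C9 in the ring the optimised structures have C9-C1 at 1.38 Å in the path's first minimum and a C7-C9 distance of 1.40 Å at the reactant end of the path. Next come a C9-C1 distance of 1.40 Å in the transition state and a C7-C9 distance of 1.42 Å at the transition state. Then the ring shows C9-C1 at 1.50 Å at the path's product end and a C7-C9 distance of 1.50 Å at the path's end.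

For the new bond the computation finds a C9-C8 length of 1.54 Å in the path's last minimum and a C9-C8 distance of 2.19 Å at the transition state. The forecast of 2.30 Å for C9-C8 is 0.11 Å longer than the calculated value. The potential aims to copy ωB97M-V with def2-TZVPD. The energy of the separated reactants was raised by four tenths of a kcal/mol, a correction fitted to DFT on similar steps.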